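`COC(=O)[c:1]1c(=O)o[cH:5][cH:3][cH:4]1.FC(F)(F)C(F)(F)[CH:2]=[CH2:9]`

Start with what sits on the reacting atoms, and keep the labels in front of you. In the six-membered ring, C1 carries the methyl ester group and stands next to the ring carbonyl. C5 carries a hydrogen and stands next to the ring oxygen. On the alkene, C2 carries the pentafluoroethyl group, and C9 is a bare methylene end. Here is the step as drawn: `COC(=O)[c:1]1c(=O)o[cH:5][cH:3][cH:4]1.FC(F)(F)C(F)(F)[CH:2]=[CH2:9]>>COC(=O)[C@@:1]12C(=O)O[C@@H:5]([CH:3]=[CH:4]1)[CH2:9][C@H:2]2C(F)(F)C(F)(F)F`.

The step drawn here, read from left to right, is a Diels-Alder reaction of a 2-pyrone with an alkene.

Which bonds have to change? Two bonds form, C1-C2 and C5-C9. And the bonds around them? In the ring, C4-C3 rises to a double bond, while C1-C4 and C3-C5 drop to single bonds. On the alkene, C2-C9 drops to a single bond.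

Now see what a forecaster made of these structures, with no number in hand. The forecaster reasoned that both partners were electron-poor and poorly matched. It expected that mismatch to push the barrier up. The forecaster reasoned that C1-C2 would lag because it would build a quaternary centre at C1. It expected C5-C9 to change first. The forecaster thought the ring would have to distort before bonding paid off, and it judged that the transition state would sit central on the path. The forecaster assumed that a neutral pair would form no zwitterionic or diradical intermediate, and it expected a path in one stage.

Now to the calculation. Unless something else is named, an energy here is an electronic energy at B3LYP-D3(BJ)/def2-SVP in the gas phase, and a barrier is counted from the complex of the two partners. Bond orders are Wiberg bond orders in the IAO basis.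

As to the shape of the path, the blind forecast that the path would run in one stage holds: the path runs in one stage. Where does the transition state lie? The transition state comes at 46% of the stretch of the path in which the bonds change. Look at the pairs C1-C2 and C5-C9 at that saddle point. 46% into the stretch of the path in which the bonds change, the electronic energy at B3LYP-D3(BJ)/def2-SVP in the gas phase stands at 21.9 kcal/mol above the complex of the two partners; C1-C2 is 2.34 Å long (bond order 0.32), C5-C9 is 2.07 Å long (0.45). The blind forecast that the transition state would be central does not hold: judged by how far the bond changes have come, the transition state is early.

Do the two new bonds change together or one after the other? The forecast that C5-C9 would change before C1-C2 along the path has the numbers leaning for it: they put C5-C9 ahead, though not by enough on every measure for a firm call.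

So how high is the barrier? The calculation gives a 25.3 kcal/mol barrier in electronic energy above the complex of the two partners at ωB97M-V/def2-TZVP//B3LYP-D3(BJ)/def2-SVP in the gas phase. Beside it stands a 21.9 kcal/mol barrier in electronic energy above the complex of the two partners at B3LYP-D3(BJ)/def2-SVP in the gas phase. The blind forecast of 27.0 kcal/mol for the barrier in electronic energy above the complex of the two partners at B3LYP-D3(BJ)/def2-SVP in the gas phase was 5.1 kcal/mol too high.

Take C1-C2 and C5-C9 once more, beyond the saddle point. 98% into the stretch of the path in which the bonds change, the electronic energy at B3LYP-D3(BJ)/def2-SVP in the gas phase stands at 7.8 kcal/mol below the complex of the two partners; C1-C2 is 1.79 Å long (bond order 0.85), C5-C9 is 1.56 Å long (0.96). The point at 98% of that stretch is not the path's end: its energy stands 11.5 kcal/mol above the minimum at the product end of the path. The step has a reaction energy in electronic energy between the minima at the two ends of the path at B3LYP-D3(BJ)/def2-SVP in the gas phase that comes to -19.3 kcal/mol.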